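`C/[N:7]=[C:1](\C)[O:4][c:2]1cccc(C(=O)C(F)(F)F)c1>>C[N:7]([C:1](C)=[O:4])[c:2]1cccc(C(=O)C(F)(F)F)c1`

`COC(=O)c1ccc[c:2]([O:4]/[C:1](C)=[N:7]/C)c1>>COC(=O)c1ccc[c:2]([N:7](C)[C:1](C)=[O:4])c1`

The two reactions drawn here belong to one class: read from left to right, each is a Chapman rearrangement.

One group on the ring is all that changes between the two structures: the trifluoroacetyl member carries a trifluoroacetyl group where the methoxycarbonyl member carries a methoxycarbonyl group, a methyl ester. Everything else is drawn alike. Each starting material is an aryl imidate. The imidate carbon C1 bears a methyl group, a double bond to N7 and a single bond to O4; N7 bears a methyl group of its own, and O4 is tied to the ring carbon C2.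

In both reactions the ring passes from oxygen to nitrogen: C2-N7 forms and C2-O4 breaks. Within the chain, O4-C1 rises to a double bond and C1-N7 drops to a single bond.

The changed group is attached through its carbonyl carbon to a ring carbon meta to C2, with one ring carbon between the two. It stands neither on an atom that gains or loses a bond nor on a neighbour of one, and none of its own bonds changes as drawn.

The products are tertiary amides: N7 carries its methyl group, the acetyl unit built on C1 and O4, and the ring through C2. The trifluoroacetyl member ends as an aryl trifluoromethyl ketone with that amide on the ring, the methoxycarbonyl member as a methyl benzoate with the amide in the same meta place.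

The two barriers have the same kind of zero: the reactant at its lowest located minimum; every barrier below is an electronic energy at B3LYP-D3(BJ)/def2-SVP; two barriers that lie 1.0 kcal/mol or less apart count as too close to call; both media use one set of geometries, optimised in the gas phase.

In the gas phase one finds a barrier of 38.9 kcal/mol for the trifluoroacetyl member and of 40.0 kcal/mol for the methoxycarbonyl member, a gap of 1.1 kcal/mol with the trifluoroacetyl member as the lower.

For the trifluoroacetyl member the barrier in a conductor-like polarizable continuum model of toluene is 37.0 kcal/mol, for the methoxycarbonyl member it is 38.5 kcal/mol, a gap of 1.5 kcal/mol with the trifluoroacetyl member as the lower.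

Set against the gas phase, the conductor-like model of toluene moves the trifluoroacetyl member's barrier by -1.9 kcal/mol and the methoxycarbonyl member's by -1.5 kcal/mol; the methoxycarbonyl member's barrier less the trifluoroacetyl member's makes a gap of +1.1 kcal/mol before the change and of +1.5 kcal/mol after, a move of 0.4 kcal/mol.

For the 178 pairs counted in this class, which 132 reactions make up, the median size of a barrier's move is 1.1 kcal/mol, that of a gap's move 0.4 kcal/mol; 0.8 kcal/mol or less is the move of eight gaps in ten; counted over the 99 pairs whose gap is called in the gas phase: the same order in the conductor-like model of toluene in 85, the other order in none, too close to call in 14; this pair is among those counted.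

Where a further pair of the class comes in, the estimate of the gap in the conductor-like model of toluene is the gap in the gas phase, to within 0.8 kcal/mol in eight cases of ten; a barrier by itself moves by 1.1 kcal/mol in the median, at least twice as far as a gap (0.4 kcal/mol); none of these numbers says how accurate the continuum model is.

With 0.4 kcal/mol, the move of this pair's gap lies within the allowance of 0.8 kcal/mol; the order of the two holds, with the trifluoroacetyl member the lower in the gas phase as in the conductor-like model of toluene.

How often such an estimate holds was counted on some computed cases of the class; for further cases it may hold less often.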